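`CC(C)[C:1](C)=[C:3]=O.FC(F)C[CH:8]=[O:2]`

What does it do to this ring closure when the group on C1 is a methoxy group in place of an isopropyl group?

Let us read the drawings, before any energy comes in. The isopropyl member starts from `C[C:1](=[C:3]=O)C(C)C` and the methoxy member from `CO[C:1](C)=[C:3]=O`, and the partner in both is `[O:2]=[CH:8]CC(F)F`. In each of the two, C1 carries a methyl group and the varied group, and a double bond joins it to C3, which also carries a doubly bonded oxygen. In the partner, C8 is the aldehyde carbon, double-bonded to O2 and bearing a two-carbon chain that ends in two fluorine atoms. For the isopropyl member the whole reaction reads `CC(C)[C:1](C)=[C:3]=O.FC(F)C[CH:8]=[O:2]>>CC(C)[C@:1]1(C)[C:3](=O)[O:2][C@H:8]1CC(F)F`. C1-C8 forms and C3-O2 forms, while C1-C3 drops to a single bond and C8-O2 drops to a single bond. The isopropyl member ends as `CC(C)[C@]1(C)C(=O)O[C@H]1CC(F)F`, a four-membered ring, and the methoxy member ends as `CO[C@@]1(C)C(=O)O[C@@H]1CC(F)F`, a ring of the same size.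

The varied group stands directly on C1, an atom that gains a bond. C3, the atom next to it, gains the other new bond. What does that one change do to the height of the barrier? And which of the new bonds answers to it at the transition state?

For the energies, unless something else is named, an energy here is an electronic energy at ωB97M-V/def2-TZVP on geometries from B3LYP-D3(BJ)/def2-SVP in the gas phase, and a barrier is counted from the separated molecules. From the methoxy member to the isopropyl member the barrier in electronic energy above the separated molecules at ωB97M-V/def2-TZVP//B3LYP-D3(BJ)/def2-SVP in the gas phase goes up by 8.7 kcal/mol, from 15.1 kcal/mol to 23.8 kcal/mol.

Now the transition states, one new bond at a time. The varied group stands on C1. The bond to ask about at the outset is C1-C8: how long is it in each member? C1-C8 at the transition state of the isopropyl member, 2.18 Å, is shorter than that bond at the transition state of the methoxy member, 2.34 Å. How far has this bond come? As a word on the measure, the bond orders are of Wiberg's kind, in the IAO basis, at B3LYP-D3(BJ)/def2-SVP. The share of its change in bond order that C1-C8 has made at the transition state of the methoxy member, 26%, is smaller than that at the transition state of the isopropyl member, 38%.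

Then C3-O2, the new bond at C3. The two members are about the same in the C3-O2 distance and the share of its change in bond order that C3-O2 has made, all at the transition state. Inside the methoxy member, C3-O2 and C1-C8 are about equally far along at the transition state of the methoxy member. For the position on the path, the transition state is early in both members.

Where does each step end, once the four-membered ring is closed? The reaction energy in electronic energy between the separate, relaxed molecules of the two sides at ωB97M-V/def2-TZVP//B3LYP-D3(BJ)/def2-SVP in the gas phase for the isopropyl member, -37.8 kcal/mol, is higher than that for the methoxy member, -44.1 kcal/mol. Here is a second pair of barriers to set beside the opening one: the barrier in electronic energy above the separated molecules at B3LYP-D3(BJ)/def2-SVP in the gas phase for the isopropyl member, 18.7 kcal/mol, is higher than that for the methoxy member, 9.2 kcal/mol.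

Does the C1-C8 distance at the transition state go along with the barrier in this pair?

In this pair the lower barrier in electronic energy above the separated molecules at ωB97M-V/def2-TZVP//B3LYP-D3(BJ)/def2-SVP in the gas phase goes with the longer C1-C8 distance at the transition state.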